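`C[CH:9]1[C:2](=O)[NH:7][CH:8]1N`

The bonds that change all lie among four atoms: C2, N7, C8 and C9. In the reactant `C[CH:9]1[C:2](=O)[NH:7][CH:8]1N` these four are joined in a cycle, C9 to C2, C2 to N7, N7 to C8 and C8 back to C9. C2 carries the carbonyl oxygen, C9 a methyl group and C8 an amino group.

What happens to this cycle? The whole change reads `C[CH:9]1[C:2](=O)[NH:7][CH:8]1N>>[H]/[N:7]=[CH:8]/N.C[CH:9]=[C:2]=O`. C8-C9 breaks and N7-C2 breaks. These two bonds lie opposite each other, so the molecule parts into two fragments.

What is left in each fragment? C9-C2 rises to a double bond, and with the oxygen still on C2 this gives `CC=C=O`. C8-N7 rises to a double bond as well, and with the amino group still on C8 this gives `[H]/N=C/N`.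

What does the saddle point look like? The reacting atoms form a ring of four atoms there, the same C2, N7, C8 and C9.

How high is the climb to that saddle point, and how much does the answer depend on the level that is asked? Any energy needs its convention, which is this: the level is B3LYP-D3(BJ)/def2-SVP in the gas phase and the energies are given in electronic energy, unless something else is named; a barrier is counted from the minimum at the reactant end of the path. The saddle point and the minima on both sides were optimised at that level, and each of the other levels is a single point on those structures.

What does leaving out the correction term in the name of the home level do to the number? In the calculation, set against B3LYP-D3(BJ)/def2-SVP, B3LYP/def2-SVP//B3LYP-D3(BJ)/def2-SVP moves the barrier, counted from the minimum at the reactant end of the path, by 0.5 kcal/mol, which counts as about the same, both in electronic energy in the gas phase.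

What does the next level do, one that differs in both parts of its name? Here, set against B3LYP-D3(BJ)/def2-SVP, M06-2X/def2-TZVP//B3LYP-D3(BJ)/def2-SVP raises the barrier, counted from the minimum at the reactant end of the path, by 2.5 kcal/mol, both in electronic energy in the gas phase.

And the last level, which shares its basis set with the one just named? For this saddle point, set against B3LYP-D3(BJ)/def2-SVP, ωB97M-V/def2-TZVP//B3LYP-D3(BJ)/def2-SVP raises the barrier, counted from the minimum at the reactant end of the path, by 4.7 kcal/mol, both in electronic energy in the gas phase.

What are the barriers themselves, level by level? As computed, the barrier in electronic energy above the minimum at the reactant end of the path in the gas phase, always with the saddle point and the minima on both sides as optimised at B3LYP-D3(BJ)/def2-SVP, comes to 48.1 kcal/mol at B3LYP-D3(BJ)/def2-SVP, 48.6 kcal/mol at B3LYP/def2-SVP, 50.5 kcal/mol at M06-2X/def2-TZVP and 52.8 kcal/mol at ωB97M-V/def2-TZVP.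

Where do the two fragments end up relative to the reactant? The home level yields a reaction energy in electronic energy between the minima at the two ends of the path at B3LYP-D3(BJ)/def2-SVP in the gas phase that comes to 24.4 kcal/mol. The variant of it named above has a reaction energy in electronic energy between the minima at the two ends of the path at B3LYP/def2-SVP//B3LYP-D3(BJ)/def2-SVP in the gas phase that comes to 23.0 kcal/mol. Next stands a reaction energy in electronic energy between the minima at the two ends of the path at M06-2X/def2-TZVP//B3LYP-D3(BJ)/def2-SVP in the gas phase that comes to 23.1 kcal/mol. The series closes with a reaction energy in electronic energy between the minima at the two ends of the path at ωB97M-V/def2-TZVP//B3LYP-D3(BJ)/def2-SVP in the gas phase that comes to 24.7 kcal/mol.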